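How high is the barrier of the step `Brc1ccc(C[C:8]#[CH:7])cc1.C[B:9](Cl)[Cl:4]>>C[B:9](Cl)/[CH:7]=[C:8](/Cc1ccc(Br)cc1)[Cl:4]`, how long are its changing bonds at the transition state, and where on the path does that transition state sit?

The forecaster thought that the empty orbital on boron would engage the triple bond before anything else. The step drawn here, read from left to right, is a haloboration of an alkyne, boron and the halogen adding to one side over four centres. Partner A is `[CH:7]#[C:8]Cc1ccc(Br)cc1`, which bears C7 and C8, and partner B is `C[B:9](Cl)[Cl:4]`, which bears Cl4 and B9. Two bonds form, C7-B9 and C8-Cl4, and one breaks, B9-Cl4. C7 is the terminal alkyne carbon, and C8 carries the bromobenzyl group.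

The forecaster reasoned that the methyl group would reduce the Lewis acidity of boron and raise the barrier. It thought that the two chlorines would keep boron strongly electrophilic. The forecaster assumed that no solvent or counterion would help the departing chloride. It judged that a four-centre transition state would cost energy of its own, and it drew its figure for the barrier from these points. The forecaster reasoned that carbon-boron bonding would lead and that chlorine transfer would lag. The carbon-boron bond should therefore be largely made at the transition state. The boron-chlorine bond would have to be substantially loosened before chloride could reach C8. The forecaster concluded that the transition state would sit near the middle of the path, with one bond advanced and the other two partly changed.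

Now for the calculation, beginning with the energy. Barriers are counted from the separated molecules; unless something else is named they are given in electronic energy with zero-point energy, in the gas phase, at ωB97M-V/def2-TZVP//B3LYP-D3(BJ)/def2-SVP. The saddle point can be taken apart into the cost of bending each partner and the attraction between them. The 17.8 kcal/mol of electronic energy to distort partner A, the 29.3 kcal/mol of electronic energy to distort partner B and the electronic interaction energy of -38.2 kcal/mol between them add up to the barrier of 8.9 kcal/mol in electronic energy above the separated molecules at B3LYP-D3(BJ)/def2-SVP in the gas phase. The answer to the question of height depends on the functional applied to the same structures. With the saddle point and the minima on both sides kept as optimised at B3LYP-D3(BJ)/def2-SVP, the barrier in electronic energy with zero-point energy above the separated molecules in the gas phase comes to 9.6 kcal/mol at B3LYP-D3(BJ)/def2-SVP, 17.0 kcal/mol at M06-2X/def2-TZVP, 10.2 kcal/mol at PBE0-D3(BJ)/def2-TZVP, 16.1 kcal/mol at ωB97X-D/def2-TZVP and 14.1 kcal/mol at ωB97M-V/def2-TZVP. The blind forecast of 19.0 kcal/mol for the barrier in electronic energy with zero-point energy above the separated molecules at ωB97M-V/def2-TZVP//B3LYP-D3(BJ)/def2-SVP in the gas phase was 4.9 kcal/mol too high. Beyond the saddle point, the step ends with a reaction energy of -15.0 kcal/mol in electronic energy with zero-point energy between the separate, relaxed molecules of the two sides at ωB97M-V/def2-TZVP//B3LYP-D3(BJ)/def2-SVP in the gas phase.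

The shape of the path comes next. The path runs in one stage. The carbon-boron bond is the one to look at to begin with. The optimised saddle point has C7-B9 at 1.67 Å at the transition state, and the path ends with C7-B9 at 1.55 Å at the product end of the path. The blind forecast of 1.75 Å for C7-B9 at the transition state was 0.08 Å too long, which counts as a hit.

For the bond that breaks, the optimised structures show B9-Cl4 at 1.77 Å at the reactant end of the path and B9-Cl4 at 1.98 Å at the transition state. The forecast of 2.15 Å for B9-Cl4 was 0.17 Å too long. The new carbon-chlorine bond is the remaining one, and here the computed path has C8-Cl4 at 2.48 Å, with C8-Cl4 at 1.75 Å at the product end of the path.

Lengths give one view of the saddle point, and electrons give another. The charges are IAO charges and the bond orders are of Wiberg's kind, in the IAO basis, at B3LYP-D3(BJ)/def2-SVP. Which way does charge move between the partners? Partner A has given up 0.35 e of charge at the transition state, and partner B has taken up 0.35 e of charge at the transition state. The frontier orbitals of the separate partners are the next thing to read. The gap from the HOMO of partner A to the LUMO of partner B at B3LYP-D3(BJ)/def2-SVP, 5.5 eV, is smaller than the gap from the HOMO of partner B to the LUMO of partner A at B3LYP-D3(BJ)/def2-SVP, 7.7 eV. Atom by atom, the calculation sets -0.01 e on C8 at the reactant end of the path beside 0.21 e on C8 at the transition state. The chlorine that travels shows -0.07 e on Cl4 at the reactant end of the path beside -0.22 e on Cl4 at the transition state.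

What remains is the position of the saddle point on the path. Its structure has C7-B9 with a bond order of 0.71 and C8-Cl4 with a bond order of 0.23, beside B9-Cl4 with a bond order of 0.76. The carbon-carbon bond of the alkyne stands as C7-C8 with a bond order of 2.13. How far have the bonds come? C7-B9 has covered 66% of the way to its product bond order, and B9-Cl4 has covered 37% of the way to its product bond order. C8-Cl4 has covered 22% of the way to its product bond order. The three forming and breaking bonds have made 42% of their change in bond order on average. The step has a synchronicity of 0.70 at the transition state. The blind forecast that the transition state would be central holds: the saddle point is central.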